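Start by reading the groups beside the reacting atoms: `C[C:10](=[O:6])[C:9](c1ccccn1)=[C:2]=[O:8].[CH:1]#[CH:3]>>C[c:10]1[o:6][cH:1][cH:3][c:2](=[O:8])[c:9]1-c1ccccn1`. C10 carries a methyl group, and its neighbour C9 carries a pyridine ring, joined through the ring carbon next to the nitrogen. The step drawn here, read from left to right, is a [4+2] cycloaddition of an alpha-oxoketene with an alkyne to a 4H-pyran-4-one.

What are the two molecules on the left? One is `C[C:10](=[O:6])[C:9](=[C:2]=[O:8])c1ccccn1`: C10 is a ketone carbon with its oxygen O6, and C9 stands between that carbonyl and C2, the central carbon of the ketene unit, which holds O8. The other is acetylene, `[CH:1]#[CH:3]`, where C1 and C3 each bear one hydrogen and share a triple bond. And on the right? You have one molecule, `C[c:10]1[o:6][cH:1][cH:3][c:2](=[O:8])[c:9]1-c1ccccn1`, with a new six-membered ring that contains one oxygen. Walk round that ring once: O6, C1, C3, C2, C9, C10, and back to O6. Which bonds are new? O6-C1 forms, and C2-C3 forms. Which are gone? None: each pair of atoms bonded on the left is still bonded on the right. What changes, then, as drawn? O6-C10 drops to a single bond, C9-C2 drops to a single bond, C10-C9 rises to a double bond, and the triple bond C1-C3 drops to a double bond.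

The comparison is of electronic energies in the gas phase; each reaction energy is taken between the separate, relaxed molecules of the two sides; the geometries come from B3LYP-D3(BJ)/def2-SVP and stay the same at both levels. From B3LYP/def2-SVP to B3LYP-D3(BJ)/def2-SVP this step's reaction energy goes from -57.4 kcal/mol to -62.9 kcal/mol, a shift of -5.5 kcal/mol. Within the class, over 277 counted steps, the median shift is -6.0 kcal/mol and eight of ten fall between -7.2 kcal/mol and -4.8 kcal/mol; this step is among those counted and lies inside that span. With a further step of this class in hand, take 6.0 kcal/mol off its reaction energy at B3LYP/def2-SVP to estimate the one at B3LYP-D3(BJ)/def2-SVP, give or take 1.2 kcal/mol, that span's farthest reach from its median; the margin tells how well the one level can stand in for the other in this class, not how accurate either is. For this step the rule yields -57.4 kcal/mol less 6.0 kcal/mol, that is -63.4 kcal/mol, where B3LYP-D3(BJ)/def2-SVP gives -62.9 kcal/mol; the two values lie 0.5 kcal/mol apart, inside the margin.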